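How does `O=[C:2]1[O:6][C@H:4]2[CH:10]=[CH:7][C@:11]1(C(F)(F)F)[C:1](c1ccco1)=[CH:5]2>>O=[C:2]=[O:6].FC(F)(F)[c:11]1[cH:7][cH:10][cH:4][cH:5][c:1]1-c1ccco1` run along its path, and how high is its barrier?

C11 bears the trifluoromethyl group and is bonded to the carbonyl carbon C2. Its ring neighbour C1 bears the furyl group and has a double bond to C5. C4 carries a hydrogen and the ring oxygen O6, which is bonded to C2. C7 and C10 are joined by another double bond. The two bonds that break are C11-C2 and C4-O6. C2 and O6 leave as carbon dioxide, and the six carbons C1, C5, C4, C10, C7 and C11 remain as a benzene ring with the furyl and trifluoromethyl groups on neighbouring atoms.

The step drawn here, read from left to right, is a retro-Diels-Alder loss of carbon dioxide from the bicyclic adduct of a 2-pyrone and an alkyne.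

The forecaster reasoned that the new benzene ring and the very stable carbon dioxide would make the step strongly exothermic, so the transition state should come early. The forecaster argued that C4-O6 would lead as the weaker and more polarizable bond. It expected the positive charge developing at C4 to spread into the adjacent diene. The forecaster reasoned that the trifluoromethyl group on C11 would disfavour charge there and make C11-C2 lag. The forecaster judged that the two cleavages would be coupled through a single pericyclic transition state with no intermediate, so the path should run as one concerted stage. The forecaster thought that the extended conjugation would lower the barrier.

Throughout, the level is B3LYP-D3(BJ)/def2-SVP in the gas phase and the energies are given in electronic energy, unless something else is named; a barrier is counted from the minimum at the reactant end of the path. By bond order is meant the Wiberg bond order in the IAO basis, by charge the IAO charge.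

Where on the path does the transition state lie? The transition state comes at 35% of the stretch of the path in which the bonds change. At that saddle point the atoms to watch are C11, C2, C4 and O6: 35% into the stretch of the path in which the bonds change, the electronic energy at B3LYP-D3(BJ)/def2-SVP in the gas phase stands at 13.5 kcal/mol above the minimum at the reactant end of the path; C11-C2 is 1.79 Å long (bond order 0.62), C4-O6 is 1.91 Å long (0.44). At the transition state, C11-C2 is less advanced than C4-O6.

Do the two bonds change in sequence? The blind forecast that C4-O6 would change before C11-C2 along the path holds: along the path C4-O6 changes before C11-C2. C4-O6 is half changed at 35% of the stretch of the path in which the bonds change, and C11-C2 is half changed at 50% of that stretch.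

How many stages does the path have? The blind forecast that the path would run in one stage holds: the path has a single stage. As for the position of the saddle point, the blind forecast that the transition state would be early holds: judged by how far the bond changes have come at the transition state, 39% on average (under 40% early, over 60% late), the transition state is early; the per cent of the stretch says where it lies on the way, which is another measure.

The climb to this saddle point costs a barrier of 18.9 kcal/mol in electronic energy above the minimum at the reactant end of the path at ωB97M-V/def2-TZVP//B3LYP-D3(BJ)/def2-SVP in the gas phase. Beside that figure stands a barrier of 13.5 kcal/mol in electronic energy above the minimum at the reactant end of the path at B3LYP-D3(BJ)/def2-SVP in the gas phase. The blind forecast of 23.0 kcal/mol for the barrier in electronic energy above the minimum at the reactant end of the path at B3LYP-D3(BJ)/def2-SVP in the gas phase came out 9.5 kcal/mol too high.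

Then C11-C2 and C4-O6 are looked at again: 96% into the stretch of the path in which the bonds change, the electronic energy at B3LYP-D3(BJ)/def2-SVP in the gas phase stands at 23.0 kcal/mol below the minimum at the reactant end of the path; C11-C2 is 2.37 Å long (bond order 0.08), C4-O6 is 2.36 Å long (0.02). The point at 96% of that stretch is not the path's end: its energy stands 31.4 kcal/mol above the minimum at the product end of the path. The calculation gives a reaction energy in electronic energy between the minima at the two ends of the path at B3LYP-D3(BJ)/def2-SVP in the gas phase that comes to -54.4 kcal/mol.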